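The forecaster had the drawn structures, the bonds that change, the level and the medium in front of it. It had no number from the calculation: no energy, no distance, no charge. The reaction it looked at is this: `C[Si](C)(C)[CH:9]=[N+:4]=[N-:3].c1coc([C:2]#[CH:8])n1>>C[Si](C)(C)[C@@H:9]1[N:4]=[N:3][CH:8]=[C:2]1c1ncco1`. As drawn, from left to right, this step is a 1,3-dipolar cycloaddition of a diazo compound to an alkyne. Partner A is `C[Si](C)(C)[CH:9]=[N+:4]=[N-:3]`, which bears N3, N4 and C9, and partner B is `[CH:8]#[C:2]c1ncco1`, which bears C2 and C8.

Reading the drawing takes a moment. C9 carries a trimethylsilyl group and one hydrogen, and N3 is the end nitrogen of the chain C9, N4, N3. C2 is the inner alkyne carbon, the one joined to the oxazole ring, and C8 is the outer one, with its hydrogen. Two bonds form, C9-C2 and N3-C8, so a five-membered ring closes that holds C9, N4, N3, C8 and C2. In the drawn product N4 and N3 are joined by a double bond, C8 and C2 by another, and C9 and N4 by a single bond. The oxazole ring and the silyl group come through the step as drawn.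

The forecaster reasoned that the silyl group should raise the occupied frontier orbital of partner A and make C9 more nucleophilic. It reasoned that the oxazole ring should lower the empty orbital of the alkyne, and that this pairing should help the reaction along. The forecaster argued that this path would bring the two substituted carbons onto each other. It thought the polarization of the alkyne would send C9 toward C8, and that the path would have to pay for going the other way. The forecaster concluded that the barrier would carry that extra cost. The forecaster expected C9-C2 to stand longer at the saddle point than N3-C8, since the carbon-carbon contact would be the worse matched of the two. The forecaster judged that both forming bonds would still be long in a step that should release a great deal of energy, and it concluded that the transition state would be central.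

Now the saddle point itself, beginning with the contact between the two carbons. The optimised structure has a C9-C2 distance of 2.28 Å at the transition state. The forecast of 2.38 Å for C9-C2 came out 0.10 Å too long, which counts as a hit. The nitrogen end comes next, where the new contact runs to C8, and the calculation has an N3-C8 distance of 2.21 Å. The forecast of 2.28 Å for N3-C8 came out 0.07 Å too long, which counts as a hit. The finished ring has a C9-C2 distance of 1.47 Å at the product end of the path and an N3-C8 distance of 1.39 Å.

Distances need a second measure beside them, and here the charges are IAO charges and the bond orders are of Wiberg's kind, in the IAO basis, at B3LYP-D3(BJ)/def2-SVP. Among the bonds that the partners bring with them, the saddle point has a C9-N4 bond order of 1.36 at the transition state, a C2-C8 bond order of 2.46 and an N4-N3 bond order of 2.25. The two new contacts show a C9-C2 bond order of 0.29 and an N3-C8 bond order of 0.31. Measured against the two ends of the path, C9-C2 stands at 27% of its change in bond order, and N3-C8 stands at 24% of its change in bond order. The blind forecast that the transition state would be central does not hold: the saddle point is early. Along the whole way, the path has a single stage, with a synchronicity of 0.95 at the transition state.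

What happens to the charge? The calculation has a charge of -0.55 e on C9 at the reactant end of the path, and the saddle point has a charge of -0.41 e on C9 at the transition state. The outer alkyne carbon shows a charge of -0.16 e on C8 at the reactant end of the path, and the saddle point has a charge of -0.19 e on C8 at the transition state. Between the two molecules, partner A has given up 0.15 e of charge at the transition state, and partner B has taken up 0.15 e of charge at the transition state. The separate molecules offer two ways to pair their frontier orbitals, and the gap from the HOMO of partner B to the LUMO of partner A at B3LYP-D3(BJ)/def2-SVP, 5.7 eV, is larger than the gap from the HOMO of partner A to the LUMO of partner B at B3LYP-D3(BJ)/def2-SVP, 4.6 eV.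

Energies come at the end of the reading. The level is ωB97M-V/def2-TZVP//B3LYP-D3(BJ)/def2-SVP in the gas phase, the energies are given in electronic energy and a barrier is counted from the complex of the two partners, unless something else is named. Over the whole step the calculation gives a reaction energy of -56.9 kcal/mol between the minima at the two ends of the path, in electronic energy at ωB97M-V/def2-TZVP//B3LYP-D3(BJ)/def2-SVP in the gas phase. On the way up, both molecules pay for changing shape: the electronic distortion energy of partner B at B3LYP-D3(BJ)/def2-SVP in the gas phase, 11.5 kcal/mol, is smaller than that of partner A, 17.9 kcal/mol. Against that bill stands an electronic interaction energy of -20.3 kcal/mol between the two distorted partners at the transition state at B3LYP-D3(BJ)/def2-SVP in the gas phase.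

That leaves the height of the climb itself. Keeping the structures of the saddle point and of the minima on both sides as B3LYP-D3(BJ)/def2-SVP gave them, the barrier in electronic energy above the complex of the two partners in the gas phase is 17.1 kcal/mol at B3LYP-D3(BJ)/def2-SVP, 15.7 kcal/mol at B3LYP-D3(BJ)/6-31G(d), 19.3 kcal/mol at ωB97X-D/def2-SVP, 20.6 kcal/mol at ωB97X-D/def2-TZVP and 18.4 kcal/mol at ωB97M-V/def2-TZVP. The blind forecast of 21.0 kcal/mol for the barrier in electronic energy above the complex of the two partners at ωB97M-V/def2-TZVP//B3LYP-D3(BJ)/def2-SVP in the gas phase came out 2.6 kcal/mol too high.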